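In `COc1ccc(/[N:7]=[CH:9]/[C:2](C)=[N+:6]=[N-:8])cc1>>COc1ccc(-[n:7]2[cH:9][c:2](C)[n:6][n:8]2)cc1`, one new bond has to be made, N7-N8, joining the imine nitrogen that carries the methoxyphenyl group to the terminal nitrogen of the diazo group. Nothing has to be broken as drawn: C9-C2, N7-C9 and N6-N8 all remain as connections from left to right, and each of them ends up as a ring bond of the product. N7, C9, C2, N6 and N8 make up the five-membered ring of that product, with the methyl group on C2. The step drawn here, read from left to right, is a ring closure of an alpha-diazoimine to a 1,2,3-triazole.

The saddle point between these two structures and the minima on both sides were optimised at B3LYP-D3(BJ)/def2-SVP; M06-2X/def2-TZVP and PBE0-D3(BJ)/def2-SVP enter as single points on those same geometries. What happens to the barrier on going from the level of the geometry to each of the others? And how high does the saddle point stand at each of the three levels? Unless something else is named, an energy here is an electronic energy at B3LYP-D3(BJ)/def2-SVP in the gas phase, and a barrier is counted from the minimum at the reactant end of the path.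

Taking the two single-point levels in turn, set against B3LYP-D3(BJ)/def2-SVP, M06-2X/def2-TZVP//B3LYP-D3(BJ)/def2-SVP raises the barrier, counted from the minimum at the reactant end of the path, by 4.5 kcal/mol, both in electronic energy in the gas phase. For the second of them, set against B3LYP-D3(BJ)/def2-SVP, PBE0-D3(BJ)/def2-SVP//B3LYP-D3(BJ)/def2-SVP moves the barrier, counted from the minimum at the reactant end of the path, by 0.2 kcal/mol, which counts as about the same, both in electronic energy in the gas phase. As for the height of the saddle point itself, the barrier in electronic energy above the minimum at the reactant end of the path in the gas phase, always with the saddle point and the minima on both sides as optimised at B3LYP-D3(BJ)/def2-SVP, comes to 6.6 kcal/mol at B3LYP-D3(BJ)/def2-SVP, 11.1 kcal/mol at M06-2X/def2-TZVP and 6.8 kcal/mol at PBE0-D3(BJ)/def2-SVP.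

What separates the open-chain reactant from the triazole at the two ends of the path? The level of the geometry assigns the closure a -21.7 kcal/mol reaction energy in electronic energy between the minima at the two ends of the path at B3LYP-D3(BJ)/def2-SVP in the gas phase. A single point on the same minima yields a -24.5 kcal/mol reaction energy in electronic energy between the minima at the two ends of the path at M06-2X/def2-TZVP//B3LYP-D3(BJ)/def2-SVP in the gas phase. The other single-point level yields a -27.5 kcal/mol reaction energy in electronic energy between the minima at the two ends of the path at PBE0-D3(BJ)/def2-SVP//B3LYP-D3(BJ)/def2-SVP in the gas phase.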